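`C[N-:6][N+:8]#[C:7]C(F)(F)F.C[Se][CH:3]=[CH2:9]`

C7-C3 and N6-C9 are the two bonds to be made, and no bond has to be broken outright in `C[N-:6][N+:8]#[C:7]C(F)(F)F.C[Se][CH:3]=[CH2:9]>>C[Se][C@@H:3]1[C:7](C(F)(F)F)=[N:8][N:6](C)[CH2:9]1`. As drawn, from left to right, this step is a 1,3-dipolar cycloaddition of a nitrile imine to an alkene.

The dipole partner is `C[N-:6][N+:8]#[C:7]C(F)(F)F`, and its reacting atoms are the three-atom chain N6, N8 and C7. N6 carries a methyl group and the formal negative charge. N8 stands in the middle of the chain and carries the formal positive charge. It is joined to C7 by a triple bond as drawn, and C7 carries a trifluoromethyl group.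

The alkene partner is `[CH2:9]=[CH:3][Se]C`. Its two reacting atoms are C3 and C9, joined by a double bond. C3 carries one hydrogen and a selenium atom, and that selenium carries a methyl group. C9 is a methylene end with two hydrogens.

The two ends of the chain meet the two ends of the alkene: C7 bonds to C3, and N6 bonds to C9. C3-C9 drops to a single bond. C7-N8 drops to a double bond. N6 stays bonded to N8 as drawn.

What is new in the product, `C[Se][C@H:3]1[CH2:9][N:6](C)[N:8]=[C:7]1C(F)(F)F`, is a five-membered ring of C3, C7, N8, N6 and C9, with the two nitrogens side by side and no formal charges left. C7 now bears the trifluoromethyl group and its double bond to N8 inside the ring. C3 is now a stereocentre, bearing the selenium group and one hydrogen.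

Electronic energies in the gas phase, barriers from the separated molecules; both levels on geometries from B3LYP-D3(BJ)/def2-SVP. This step's barrier is 2.7 kcal/mol at B3LYP-D3(BJ)/def2-SVP and 6.6 kcal/mol at B3LYP-D3(BJ)/def2-TZVP: it moves by +3.9 kcal/mol. Over 173 steps of the class, computed alike, that change has a median of +2.6 kcal/mol; its middle eight tenths run from +2.1 kcal/mol to +3.9 kcal/mol: this step lies at the upper edge of that span. For a next step of this class computed alike: add the class's median to the barrier at B3LYP-D3(BJ)/def2-SVP and allow for 1.3 kcal/mol: so near the sum came to the barrier at B3LYP-D3(BJ)/def2-TZVP in eight of ten or more of these steps. Tried on this step: 5.3 kcal/mol expected, 6.6 kcal/mol found at B3LYP-D3(BJ)/def2-TZVP: off by 1.3 kcal/mol, inside the allowance.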